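Two molecules meet here, and their drawn structures already show what stands at each reacting atom. The azomethine ylide is `C/[N+:8]([CH2-:2])=[CH:5]\c1ccc(F)cc1`. Its carbon C2 is a bare methylene end, bonded to N8 and two hydrogens. N8 carries a methyl group and stands between C2 and C5. C5 carries the para-fluorophenyl group and one hydrogen. As drawn, N8 holds the formal positive charge and C2 the formal negative one. The alkyne is `OC[C:6]#[CH:9]`. Its carbon C6 carries the hydroxymethyl group, and its carbon C9 carries a lone hydrogen.

Which alkyne carbon goes to which end of the ylide? There are two answers. On the substituted carbon at unsubstituted carbon path, the aryl-bearing C5 meets the bare C9: `C/[N+:8]([CH2-:2])=[CH:5]\c1ccc(F)cc1.OC[C:6]#[CH:9]>>C[N:8]1[CH2:2][C:6](CO)=[CH:9][C@H:5]1c1ccc(F)cc1`. Here C5-C9 and C2-C6 form. On the substituted carbon at substituted carbon path, C5 meets C6 instead: `C/[N+:8]([CH2-:2])=[CH:5]\c1ccc(F)cc1.OC[C:6]#[CH:9]>>C[N:8]1[CH2:2][CH:9]=[C:6](CO)[C@H:5]1c1ccc(F)cc1`. Here C5-C6 and C2-C9 form. Either way, a five-membered ring closes through N8, C2, C5 and the two alkyne carbons. C5-N8 drops to a single bond, and the triple bond of the alkyne becomes a double bond. The products differ in the place of the hydroxymethyl group: in `C[N:8]1[CH2:2][C:6](CO)=[CH:9][C@H:5]1c1ccc(F)cc1` its carbon C6 is bonded to C2, and in `C[N:8]1[CH2:2][CH:9]=[C:6](CO)[C@H:5]1c1ccc(F)cc1` C6 is bonded to C5.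

What should the structures alone lead one to think? The forecaster reasoned that C2 would carry most of the negative charge and the largest coefficient of the filled frontier orbital. The forecaster thought that C9 would have a somewhat larger coefficient in the empty orbital. The forecaster mistakenly reasoned that electronic matching would pair C2 with C6 and C5 with C9, though matching those coefficients large with large would pair C2 with C9 and C5 with C6. The forecaster argued that bringing C5 over C6 would force the fluorophenyl ring and the hydroxymethyl group into the same region of the forming ring. The forecaster expected that the path joining C5 to C9 and C2 to C6 would have the lower barrier.

Unless something else is named, an energy here is an electronic energy at ωB97M-V/def2-TZVP on geometries from B3LYP-D3(BJ)/def2-SVP in the gas phase and a barrier is counted from the separated molecules. The blind forecast that the substituted carbon at unsubstituted carbon path would have the lower barrier does not hold: the barrier in electronic energy above the separated molecules at ωB97M-V/def2-TZVP//B3LYP-D3(BJ)/def2-SVP in the gas phase on the substituted carbon at unsubstituted carbon path, -3.1 kcal/mol, and that on the substituted carbon at substituted carbon path, -3.0 kcal/mol, are about the same.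

How far apart do the two paths stand? The barrier in electronic energy above the separated molecules at ωB97M-V/def2-TZVP//B3LYP-D3(BJ)/def2-SVP in the gas phase of the substituted carbon at substituted carbon path and that of the substituted carbon at unsubstituted carbon path lie 0.1 kcal/mol apart, which counts as about the same. For the fork as a whole, the substituted carbon at unsubstituted carbon path and the substituted carbon at substituted carbon path lie too close to name a winner.

Where on the path do the saddle points stand? At each transition state the reacting atoms form a ring of five atoms. By bond order is meant the Wiberg bond order in the IAO basis, by charge the IAO charge, at B3LYP-D3(BJ)/def2-SVP. On that scale, the transition state is early in both paths. The two paths are about the same in the mean share of their change in bond order that the two forming bonds have made, the charge on C5 and the charge on C2, all at the transition state.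

How evenly do the new bonds grow on each path? C2-C6 and C5-C9 are about equally far along at the transition state of the substituted carbon at unsubstituted carbon path. Set side by side, the synchronicity at the transition state of the substituted carbon at substituted carbon path, 0.86, is smaller than that at the transition state of the substituted carbon at unsubstituted carbon path, 1.00.

What do the alkyne carbons carry at these points? The path joining C5 to C9 shows -0.27 e on C9 at the transition state of the substituted carbon at unsubstituted carbon path and -0.08 e on C6. The path joining C5 to C6 shows -0.09 e on C6 at the transition state of the substituted carbon at substituted carbon path and -0.26 e on C9.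

What of the two products? The reaction energy in electronic energy between the separate, relaxed molecules of the two sides at ωB97M-V/def2-TZVP//B3LYP-D3(BJ)/def2-SVP in the gas phase on the substituted carbon at substituted carbon path, -92.1 kcal/mol, is lower than that on the substituted carbon at unsubstituted carbon path, -91.0 kcal/mol.

Last comes a second pair of barriers, and the barrier in electronic energy above the separated molecules at B3LYP-D3(BJ)/def2-SVP in the gas phase on the substituted carbon at unsubstituted carbon path, -4.2 kcal/mol, and that on the substituted carbon at substituted carbon path, -4.7 kcal/mol, are about the same.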